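`CO[C@@H:6]1[C:3](=O)[CH:7]=[C:1]1c1ccc(C(F)(F)F)cc1`

Start with the four-membered ring as drawn. C3 is the ketone carbon, and its two ring neighbours are very different. C6 is a saturated carbon carrying a methoxy group and one hydrogen, while C7 is a plain alkene carbon with one hydrogen, doubly bonded to C1. C1 closes the ring back to C6 and carries a phenyl ring with a trifluoromethyl group in the para position. So the methoxy group sits right on one end of the C3-C6 bond, and the aryl group sits on the alkene carbon next door.

The step as drawn is `CO[C@@H:6]1[C:3](=O)[CH:7]=[C:1]1c1ccc(C(F)(F)F)cc1>>CO/[CH:6]=[C:1](\c1ccc(C(F)(F)F)cc1)[CH:7]=[C:3]=O`.

The step drawn here, read from left to right, is an electrocyclic ring opening of a cyclobutenone to a vinylketene.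

Comparing the two sides, C3-C6 breaks and the ring is gone. C1-C6 rises to a double bond, C7-C1 drops to a single bond, and C3-C7 rises to a double bond, so C3 ends up as the middle carbon of a ketene.

What should the groups do to this opening? The forecaster reasoned that the lone pairs of the methoxy group would help the breaking end as that group rotated outward. It inferred from the drawn product that this outward path was the one in question. The aryl group on C1 should also help by spreading the forming conjugated system over its ring. The forecaster concluded that the barrier would sit below that of the unsubstituted ring.

The forecaster also reasoned that turning a ketone carbonyl into a less stable ketene would cost energy. It expected conjugation of the enol ether with the aryl ring and the ketene to pay back part of that cost. Release of the four-membered ring should pay back a good deal too. The forecaster concluded that the open vinylketene would lie above the cyclobutenone.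

Now for the energies: what follows is electronic energy at ωB97M-V/def2-TZVP on geometries from B3LYP-D3(BJ)/def2-SVP in the gas phase wherever nothing else is named, with each barrier counted from the reactant at its lowest located minimum.

Opening the ring costs a barrier of 25.4 kcal/mol in electronic energy above the reactant at its lowest located minimum at ωB97M-V/def2-TZVP//B3LYP-D3(BJ)/def2-SVP in the gas phase.

The blind forecast of 26.0 kcal/mol for the barrier in electronic energy above the reactant at its lowest located minimum at ωB97M-V/def2-TZVP//B3LYP-D3(BJ)/def2-SVP in the gas phase lies 0.6 kcal/mol over the calculated value and counts as a hit.

That figure is only the bare starting point for a chemist who wants to compare barriers. Zero-point energy brings the figure to a barrier of 23.7 kcal/mol in electronic energy with zero-point energy above the reactant at its lowest located minimum at ωB97M-V/def2-TZVP//B3LYP-D3(BJ)/def2-SVP in the gas phase.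

The enthalpy of activation is the heat content of the saddle point minus that of the reactant, with vibrations and thermal motion counted in.

On that count the step needs a barrier of 23.8 kcal/mol in enthalpy above the reactant at its lowest located minimum at ωB97M-V/def2-TZVP//B3LYP-D3(BJ)/def2-SVP in the gas phase.

The harmonic free energy comes to a barrier of 23.6 kcal/mol in free energy (harmonic, 1 atm) above the reactant at its lowest located minimum at ωB97M-V/def2-TZVP//B3LYP-D3(BJ)/def2-SVP in the gas phase.

Going from electronic energy to free energy (harmonic, 1 atm) at B3LYP-D3(BJ)/def2-SVP in the gas phase lowers the barrier, counted from the reactant at its lowest located minimum, by 1.8 kcal/mol.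

Treating the low modes after Grimme gives a barrier of 23.7 kcal/mol in free energy (low modes after Grimme, 1 atm) above the reactant at its lowest located minimum at ωB97M-V/def2-TZVP//B3LYP-D3(BJ)/def2-SVP in the gas phase.

A change of standard state, with harmonic modes, leaves a barrier of 23.6 kcal/mol in free energy (harmonic, 1 M) above the reactant at its lowest located minimum at ωB97M-V/def2-TZVP//B3LYP-D3(BJ)/def2-SVP in the gas phase.

With the low modes after Grimme, that standard state gives a barrier of 23.7 kcal/mol in free energy (low modes after Grimme, 1 M) above the reactant at its lowest located minimum at ωB97M-V/def2-TZVP//B3LYP-D3(BJ)/def2-SVP in the gas phase.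

That leaves where the step leads.

The path closes with a 0.5 kcal/mol reaction energy in electronic energy between the minima at the two ends of the path at ωB97M-V/def2-TZVP//B3LYP-D3(BJ)/def2-SVP in the gas phase.

The geometry method reports a -1.7 kcal/mol reaction energy in electronic energy between the minima at the two ends of the path at B3LYP-D3(BJ)/def2-SVP in the gas phase.

The two sides show a 0.6 kcal/mol reaction energy in electronic energy between the separate, relaxed molecules of the two sides at ωB97M-V/def2-TZVP//B3LYP-D3(BJ)/def2-SVP in the gas phase.

The blind forecast of 3.0 kcal/mol for the reaction energy in electronic energy between the separate, relaxed molecules of the two sides at ωB97M-V/def2-TZVP//B3LYP-D3(BJ)/def2-SVP in the gas phase lies 2.4 kcal/mol over the calculated value.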